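`C[C:3](=[O:4])[N:8](C1OCCO1)[SiH3:9]`

Look at what sits on the reacting atoms. N8 carries a silyl group, the carbonyl carbon C3 and a dioxolane ring, bound through the carbon between the two ring oxygens. C3 carries a methyl group as well as O4, and O4 has no other neighbour.

Here is the step as drawn: `C[C:3](=[O:4])[N:8](C1OCCO1)[SiH3:9]>>C/[C:3]([O:4][SiH3:9])=[N:8]\C1OCCO1`.

The step drawn here, read from left to right, is a 1,3-shift of a silyl group from nitrogen to oxygen.

What has to change? The Si9-N8 bond breaks and the Si9-O4 bond forms, while N8-C3 rises to a double bond and C3-O4 drops to a single bond.

What would you expect from the structures alone? The forecaster pictured silicon bridging N8 and O4 at once. It reasoned that silicon would tolerate this arrangement much better than carbon. It also expected a cost from the cyclic arrangement and from partly giving up the donation of the nitrogen lone pair into the carbonyl. The forecaster reasoned that the acetal carbon would draw electron density from N8 and weaken the silicon-nitrogen bond. It argued that the silicon-oxygen bond would be the stronger of the two. It thought the new carbon-nitrogen double bond would partly make up for the lost carbonyl. The product should then lie slightly below the reactant.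

How high is the climb? Barriers are counted from the reactant at its lowest located minimum; unless something else is named they are given in electronic energy, in the gas phase, at ωB97M-V/def2-TZVP//B3LYP-D3(BJ)/def2-SVP.

The calculation finds a 12.1 kcal/mol barrier in electronic energy above the reactant at its lowest located minimum at ωB97M-V/def2-TZVP//B3LYP-D3(BJ)/def2-SVP in the gas phase.

The blind forecast of 22.0 kcal/mol for the barrier in electronic energy above the reactant at its lowest located minimum at ωB97M-V/def2-TZVP//B3LYP-D3(BJ)/def2-SVP in the gas phase came out 9.9 kcal/mol too high.

Now go through the kinds of energy. With the zero-point term you have an 11.5 kcal/mol barrier in electronic energy with zero-point energy above the reactant at its lowest located minimum at ωB97M-V/def2-TZVP//B3LYP-D3(BJ)/def2-SVP in the gas phase.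

The enthalpy of activation is the difference in enthalpy between the transition state and the reactant.

Here that quantity appears as an 11.4 kcal/mol barrier in enthalpy above the reactant at its lowest located minimum at ωB97M-V/def2-TZVP//B3LYP-D3(BJ)/def2-SVP in the gas phase.

Free energy comes next, and you read a 10.6 kcal/mol barrier in free energy (harmonic, 1 atm) above the reactant at its lowest located minimum at ωB97M-V/def2-TZVP//B3LYP-D3(BJ)/def2-SVP in the gas phase.

Treat the low modes differently and you find an 11.3 kcal/mol barrier in free energy (low modes after Grimme, 1 atm) above the reactant at its lowest located minimum at ωB97M-V/def2-TZVP//B3LYP-D3(BJ)/def2-SVP in the gas phase.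

What about the standard state? The two treatments then give a 10.6 kcal/mol barrier in free energy (harmonic, 1 M) above the reactant at its lowest located minimum at ωB97M-V/def2-TZVP//B3LYP-D3(BJ)/def2-SVP in the gas phase and an 11.3 kcal/mol barrier in free energy (low modes after Grimme, 1 M) above the reactant at its lowest located minimum at ωB97M-V/def2-TZVP//B3LYP-D3(BJ)/def2-SVP in the gas phase.

From where do you count? Every barrier so far starts at the reactant at its lowest located minimum.

The minimum at the reactant end of the path offers another start, with a 12.1 kcal/mol barrier in electronic energy above the minimum at the reactant end of the path at ωB97M-V/def2-TZVP//B3LYP-D3(BJ)/def2-SVP in the gas phase.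

Where does the step lead?

The path ends with a reaction energy in electronic energy between the minima at the two ends of the path at ωB97M-V/def2-TZVP//B3LYP-D3(BJ)/def2-SVP in the gas phase that comes to 2.9 kcal/mol.

You also have a reaction energy in electronic energy between the minima at the two ends of the path at B3LYP-D3(BJ)/def2-SVP in the gas phase that comes to 5.4 kcal/mol.

The separate molecules show a reaction energy in electronic energy between the separate, relaxed molecules of the two sides at ωB97M-V/def2-TZVP//B3LYP-D3(BJ)/def2-SVP in the gas phase that comes to 3.0 kcal/mol.

The blind forecast of -3.0 kcal/mol for the reaction energy in electronic energy between the separate, relaxed molecules of the two sides at ωB97M-V/def2-TZVP//B3LYP-D3(BJ)/def2-SVP in the gas phase came out 6.0 kcal/mol too low.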